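`CCC[O:2][CH2:8][CH3:7]`

On the ether oxygen O2 sit a propyl chain and an ethyl group. The ethyl group is bound to O2 through its methylene carbon C8, and C8 carries H8, a second hydrogen and the methyl carbon C7. The step as drawn: `CCC[O:2][CH2:8][CH3:7]>>CCC[O+:2]=[CH-:8].[CH4:7]`. The bonds that change in this step: a carbon-hydrogen bond forms, a carbon-carbon bond breaks, a carbon-hydrogen bond breaks and a carbon-oxygen single bond becomes a double bond; the members of its class, steps that start from one molecule, drawn from two public data sets and recomputed here, share this pattern. In the steps of one class the same bonds change and the same ones share an atom; the members have at most 10 non-hydrogen atoms. The starting molecule is ethyl propyl ether, an open chain with no ring and no formal charge, and two molecules stand on the product side. H8 starts on C8 and ends on C7: the C8-H8 bond breaks and the C7-H8 bond forms. The C8-C7 bond breaks in the same step, which splits the ethyl group between its two carbons. At the saddle point, C8, C7 and H8 form a three-membered ring of reacting atoms, and O2 lies outside it. One product is methane, with H8 now one of the four hydrogens on C7. In the other product, O2-C8 rises to a double bond; O2 bears the propyl chain and a formal plus charge, and C8 bears one hydrogen and a formal minus charge. In this class one molecule passes through the saddle point; its barriers here are measured from the minimum at the reactant end of the path, at B3LYP-D3(BJ)/def2-SVP, gas phase, on that level's own geometries and harmonic frequencies. The zero-point energy is the vibrational energy left at absolute zero; the saddle point's share less the starting point's is added to the electronic barrier. For this step the calculation gives 83.5 kcal/mol in electronic energy and 78.3 kcal/mol with zero-point energy: its correction is -5.2 kcal/mol. In the 199 steps counted for this class the median correction is -4.3 kcal/mol, four in five from -5.3 kcal/mol to -3.2 kcal/mol; this step's correction lies inside that range. An estimate for a further step of the class: its electronic barrier with 4.3 kcal/mol taken off, give or take 1.1 kcal/mol; at least four counted steps in five bear that out. Checked on this step itself: 79.2 kcal/mol from the rule, 78.3 kcal/mol from the calculation, a distance of 0.9 kcal/mol, inside the margin.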